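I look at the step as drawn: `COC(=O)[C@H]1[C@@H](S(C)(=O)=O)[C@@H:7]2[N:2]=[N:5][C@H:1]1[CH:3]=[N:9]2>>COC(=O)[C@H]1[C@@H](S(C)(=O)=O)[CH:7]=[N:9][CH:3]=[CH:1]1.[N:5]#[N:2]`. The forecaster thought that the azo bridge would be the part to leave. As drawn, from left to right, this step is a retro-Diels-Alder loss of dinitrogen from the bicyclic adduct of an azine and an alkene.

I read the drawing atom by atom. N2 and N5 form the bridge, with a double bond between them. N5 is bonded to C1, and N2 is bonded to C7. C1 is also bonded to C3 and to the ester-bearing carbon. C7 is also bonded to N9 and to the sulfonyl-bearing carbon. C3 and N9 share a double bond in the reactant. I commit to what the drawing demands. Two bonds break: C1-N5 and N2-C7. C1-C3 rises to a double bond. C7-N9 rises to a double bond. N9-C3 drops to a single bond. N5 and N2 leave as dinitrogen.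

Now the forecast. The forecaster reasoned that the strong triple bond of dinitrogen would make the step strongly exergonic. It reasoned that C1-N5 and N2-C7 would break nearly in step. It thought the sulfonyl group would give C7 no support as its bond stretched. It thought that N9 would help by delocalizing the developing imine. The forecaster expected C1-N5 to be slightly shorter than N2-C7 at the transition state. The forecaster reasoned that the barrier would sit below that of a saturated bicyclic azo compound. It reasoned that the product ring would keep two saturated carbons, so the barrier would stay above that of an extrusion ending in a ring with none. It judged that a transition state with both bonds stretched and the nitrogen-nitrogen bond already contracting would be central rather than late.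

I stop there and turn to the calculation. I begin with the bridge. It hangs on C1-N5 at 1.51 Å at the reactant end of the path and N2-C7 at 1.51 Å.

Now the saddle point. The calculation has C1-N5 at 1.86 Å at the transition state. The forecast of 2.15 Å for C1-N5 was 0.29 Å too long. On the other side, the optimised saddle point has N2-C7 at 1.82 Å. The forecast of 2.22 Å for N2-C7 was 0.40 Å too long. I set the two side by side. C1-N5 at the transition state, 1.86 Å, is longer than N2-C7, 1.82 Å.

What moves across the top? The saddle point carries a single imaginary frequency of 497i cm-1. C1-N5 makes up 54% of the stretching of the two breaking bonds in the imaginary mode, and N2-C7 makes up 46% of the stretching of the two breaking bonds in the imaginary mode.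

Next, how far each bond has come. Bond orders are Wiberg bond orders in the IAO basis and charges are IAO charges, at B3LYP-D3(BJ)/def2-SVP. The bridge bonds show a bond order of 0.55 for C1-N5 at the transition state and a bond order of 0.56 for N2-C7. Around the ring I find a bond order of 1.26 for C1-C3, a bond order of 1.29 for C7-N9 and a bond order of 1.57 for N9-C3. The departing nitrogen pair shows a bond order of 2.35 for N5-N2. C1-N5 has covered 41% of the way to its product bond order, and N2-C7 has covered 39% of the way to its product bond order. On average the two breaking bonds stand at 40% of their change in bond order. The calculation adds a synchronicity of 0.98 at the transition state. Along the path C1-N5 and N2-C7 change together. Along the path the bonds change in one stage.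

I check the bridge nitrogens for charge. The calculation places N5 with a charge of -0.10 e at the reactant end of the path and N5 with a charge of -0.06 e at the transition state. Its partner has N2 with a charge of -0.11 e at the reactant end of the path and N2 with a charge of -0.07 e at the transition state.

As for where the saddle point sits along the path, the blind forecast that the transition state would be central holds: the transition state is central.

Now the energies. Unless something else is named, an energy here is a free energy (harmonic, 1 M) at ωB97M-V/def2-TZVP on geometries from B3LYP-D3(BJ)/def2-SVP in the gas phase, and a barrier is counted from the minimum at the reactant end of the path. For the whole step the calculation gives a reaction energy in free energy (harmonic, 1 M) between the minima at the two ends of the path at ωB97M-V/def2-TZVP//B3LYP-D3(BJ)/def2-SVP in the gas phase that comes to -45.8 kcal/mol. Then the climb. It is a barrier in free energy (harmonic, 1 M) above the minimum at the reactant end of the path at ωB97M-V/def2-TZVP//B3LYP-D3(BJ)/def2-SVP in the gas phase that comes to 9.7 kcal/mol. The blind forecast of 28.0 kcal/mol for the barrier in free energy (harmonic, 1 M) above the minimum at the reactant end of the path at ωB97M-V/def2-TZVP//B3LYP-D3(BJ)/def2-SVP in the gas phase was 18.3 kcal/mol too high.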